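`C1CC1[C:7]([CH:2]=[CH2:8])=[CH2:1].O=C/[CH:6]=[CH:3]/Cl>>O=C[C@H:6]1[CH2:1][C:7](C2CC2)=[CH:2][CH2:8][C@@H:3]1Cl`

`C[C:7]([CH:2]=[CH2:8])=[CH2:1].O=C/[CH:6]=[CH:3]/Cl>>C[C:7]1=[CH:2][CH2:8][C@H:3](Cl)[C@@H:6](C=O)[CH2:1]1`

The two reactions drawn here belong to one class: read from left to right, each is a Diels-Alder reaction.

The single change between the two structures is the group on C7: a cyclopropyl ring in the cyclopropyl member, a methyl group in the methyl member. Each of these groups stands on a butadiene, at one of its two inner carbons; the four diene carbons run in the order C1, C7, C2, C8, with double bonds C7-C1 and C2-C8. The partner is one and the same molecule in both reactions, an aldehyde with the carbon-carbon double bond C3-C6, which carries the formyl group on C6 and a chlorine atom on C3, the two trans across that bond. In both reactions two bonds form, C8-C3 and C1-C6, and no bond is drawn as breaking. C7-C1, C2-C8 and C3-C6 each drop to a single bond, and C2-C7 rises to a double bond. The varied group thus sits on an atom that forms neither new bond, right next to C1, which forms one. The products are cyclohexenes, each a six-membered carbon ring through C1, C7, C2, C8, C3 and C6, with the formyl group and the chlorine atom on adjacent ring carbons.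

Two barriers that lie 1.0 kcal/mol or less apart count as too close to call; the energies at both levels rest on the geometries optimised at B3LYP-D3(BJ)/def2-SVP; the two barriers have one kind of zero: the separated molecules; the barriers are told in electronic energy, in the gas phase.

For the cyclopropyl member the barrier at B3LYP-D3(BJ)/def2-SVP is 8.6 kcal/mol, for the methyl member it is 9.8 kcal/mol; between the two lies a gap of 1.2 kcal/mol, the cyclopropyl member being the lower.

The cyclopropyl member comes to a barrier of 16.4 kcal/mol at ωB97M-V/def2-TZVP, the methyl member to one of 17.2 kcal/mol, a gap of 0.8 kcal/mol: too close to call.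

The cyclopropyl member's barrier moves by +7.8 kcal/mol from B3LYP-D3(BJ)/def2-SVP to ωB97M-V/def2-TZVP, the methyl member's by +7.4 kcal/mol; taken as the methyl member's barrier less the cyclopropyl member's, the gap is +1.2 kcal/mol at B3LYP-D3(BJ)/def2-SVP and +0.8 kcal/mol at ωB97M-V/def2-TZVP, a move of 0.4 kcal/mol.

Among 3,504 counted pairs that 3,747 reactions of the class form, the sizes of the moves have these medians: 6.8 kcal/mol for a barrier, 0.4 kcal/mol for a gap; for eight of ten gaps the move is 0.8 kcal/mol or less; among the 2,050 pairs with a called gap at B3LYP-D3(BJ)/def2-SVP the order is the same at ωB97M-V/def2-TZVP for 1,708, the other way round for 3 and too close to call for 339; this pair is among those counted.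

With a further pair of the class in view, the estimate of the gap at ωB97M-V/def2-TZVP is the gap at B3LYP-D3(BJ)/def2-SVP, to within 0.8 kcal/mol in eight cases of ten; a single barrier is another matter: its median move, 6.8 kcal/mol, is at least twice the gap's, 0.4 kcal/mol; how true either level is lies outside these numbers.

The gap of this pair moves by 0.4 kcal/mol, which lies within the 0.8 kcal/mol of eight in ten; the order of the two is called at B3LYP-D3(BJ)/def2-SVP and too close to call at ωB97M-V/def2-TZVP.

How often such an estimate holds was counted on some computed cases of the class; for further cases it may hold less often.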